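In `N#CC1CCC[C:3](=[O+:1][O-:7])CCC1>>N#CC1CCC[C:3]2(CCC1)[O:1][O:7]2`, C3 is a member of an eight-membered carbocycle and stands between two methylene groups of that ring. C3 is doubly bonded to O1, and O1 is bonded to the terminal oxygen O7; O1 bears a formal positive charge and O7 a formal negative charge. A cyano group sits on the ring carbon opposite C3, three methylene groups away along either arc. As drawn, from left to right, this step is a closure of a carbonyl oxide to a dioxirane. In the reactant, O7 has one bond, to O1, and its new partner is C3: C3-O7 forms. C3-O1 drops to a single bond, and neither oxygen bears a formal charge in the product. What is new in `N#CC1CCC[C:3]2(CCC1)[O:1][O:7]2` is a three-membered ring of C3, O1 and O7, joined to the carbocycle in a spiro fashion at C3, which now bears two oxygens and two methylene groups. Counted from the reactant at its lowest located minimum: electronic energies, gas phase, geometries from B3LYP-D3(BJ)/def2-SVP throughout. From M06-2X/def2-TZVP to ωB97M-V/def2-TZVP this step's barrier goes from 26.2 kcal/mol to 23.9 kcal/mol: by -2.3 kcal/mol. The median move among 32 steps of its class computed alike is -2.5 kcal/mol; the middle eight tenths reach from -2.8 kcal/mol to -2.3 kcal/mol: this step lies at the upper edge of that span. On a next step computed alike the M06-2X/def2-TZVP barrier and the class's median together estimate the barrier that ωB97M-V/def2-TZVP would give, allowance 0.3 kcal/mol: it held in eight of ten or more of these steps. Taken as it is, this step's barrier at M06-2X/def2-TZVP misses the one at ωB97M-V/def2-TZVP by 2.3 kcal/mol; the class's median added gives a sum of 23.7 kcal/mol, 0.2 kcal/mol away: within the allowance. This step is not among the 32 steps counted.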